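The forecaster thought, on seeing the two structures, of a hydrogen hopping between two neighbouring nitrogens. I start at the same place, with what is drawn. The reactant is `Nc1c[nH]cn1`, with labels `c1[nH]c[c:8]([NH2:4])[n:2]1`. The product is `c1[nH][cH+][nH:2][c:8]1[NH-:4]`. C8 is a ring carbon. It carries the exocyclic nitrogen N4 and sits next to the ring nitrogen N2. H4 starts on N4. In the product it sits on N2. So N4-H4 breaks and N2-H4 forms. Nothing else changes its connections. The atoms N4, C8, N2 and H4 close a ring of four at the transition state. The product is drawn with a negative formal charge on N4 and a positive one in the ring.

Now the forecast, step by step. The forecaster reasoned that a product with separated charges should lie high above the neutral reactant when no surroundings stabilise the charges. It reasoned that a step with such a costly product would put its saddle point close to the product. From that it expected a late transition state. On the geometry, the forecaster argued that H4 would have to cross the angle at C8, so that both partial bonds to it should be long and bent. It expected poor overlap from that, and it expected this to push the barrier up. A late saddle point would mean, in the forecaster's view, a new bond to N2 already fairly short and an old bond to N4 clearly stretched. The forecaster concluded that the barrier should stand above that of an ordinary proton transfer, and that it should end just above the energy of the product.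

I commit to that as the expectation and turn to the calculation. Geometry comes before energy. H4 begins with an N4-H4 distance of 1.02 Å at the reactant end of the path. At the saddle point the calculation gives 1.25 Å for N2-H4 and 1.48 Å for N4-H4 at the transition state. The hydrogen ends with an N2-H4 distance of 1.01 Å at the product end of the path. The saddle point has a single imaginary frequency of 1754i cm-1, and the path has a single stage.

How far have the two bonds changed there? I need a definition before I go on: by bond order is meant the Wiberg bond order in the IAO basis, by charge the IAO charge, at B3LYP-D3(BJ)/def2-SVP. The calculation gives an N2-H4 bond order of 0.52 at the transition state and an N4-H4 bond order of 0.35. As a measure of progress, the two forming and breaking bonds have made 60% of their change in bond order on average. The calculation also gives a synchronicity of 0.97 at the transition state. The carbon-nitrogen link is worth a look too, and it shows an N4-C8 bond order of 1.37 at the transition state. Where does the charge sit? The calculation puts N4 with a charge of -0.50 e at the reactant end of the path and then N4 with a charge of -0.62 e at the transition state.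

Now the energies. One convention to fix: what follows is electronic energy at ωB97M-V/def2-TZVP on geometries from B3LYP-D3(BJ)/def2-SVP in the gas phase wherever nothing else is named, with each barrier counted from the minimum at the reactant end of the path. For the two ends, the calculation gives a reaction energy of 32.3 kcal/mol in electronic energy between the minima at the two ends of the path at ωB97M-V/def2-TZVP//B3LYP-D3(BJ)/def2-SVP in the gas phase. For the climb, it gives a barrier of 63.8 kcal/mol in electronic energy above the minimum at the reactant end of the path at ωB97M-V/def2-TZVP//B3LYP-D3(BJ)/def2-SVP in the gas phase. At this level, the saddle point lies further above the product than the forecaster expected.

I go through the guesses one at a time. On the new bond to the ring nitrogen: the blind forecast of 1.28 Å for N2-H4 at the transition state came out 0.03 Å too long, which counts as a hit. On the old bond to the exocyclic nitrogen: the forecast of 1.40 Å for N4-H4 came out 0.08 Å too short, which counts as a hit. On where the saddle point lies along the path: the blind forecast that the transition state would be late does not hold: the saddle point is central. On the height of the climb: the blind forecast of 48.0 kcal/mol for the barrier in electronic energy above the minimum at the reactant end of the path at ωB97M-V/def2-TZVP//B3LYP-D3(BJ)/def2-SVP in the gas phase came out 15.8 kcal/mol too low.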